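Start with what you can read off the drawing, the groups on and next to the reacting atoms, in `CC(C)([C:7](=O)[N:3](C)C)[CH:1]=[CH2:2]>>CC1(C)[C:7](=O)[CH2:2][CH:1]1[N:3](C)C`. In this step, as in every member of its class, a carbon-carbon bond forms, a carbon-nitrogen bond forms, a carbon-nitrogen bond breaks and a carbon-carbon double bond becomes a single bond; the members are steps that start from one molecule, all from two public data sets and recomputed here. For the class it counts which bonds change and which of them share an atom, nothing else in the molecule; no member has more than 10 non-hydrogen atoms.

What do you have at the start? You have one molecule, an amide in which a vinyl group and a carbonyl group hang on the same quaternary carbon, and that carbon also carries two methyl groups. Now go through the labelled atoms. C1 is the inner vinyl carbon: it bears one hydrogen, it is joined to the quaternary carbon, and it is double-bonded to C2. C2 is the methylene end of the vinyl group. C7 is the carbonyl carbon of the dimethylamide group, joined to the quaternary carbon on one side and to N3 on the other. N3 is the amide nitrogen, and it bears two methyl groups.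

Which bonds have to change? N3-C7 breaks, and N3-C1 forms in the same step, which hands the dimethylamino group from the carbonyl carbon to the inner vinyl carbon. C7-C2 forms as well, and C1-C2 drops to a single bond. Each of the four labelled atoms stands in two of these changes.

What is new in the product? It is a cyclobutanone, a carbon ring of four atoms closed by the new bond C7-C2. C1 now bears the dimethylamino group, and C7 is a ketone carbon.

Gas phase, electronic energies, barriers from the minimum at the reactant end of the path; the geometries come from B3LYP-D3(BJ)/def2-SVP. At M06-2X/def2-TZVP this step's barrier is 85.0 kcal/mol, at ωB97M-V/def2-TZVP 82.7 kcal/mol: a move by -2.3 kcal/mol. Over 182 steps of the class, computed alike, that change has a median of -1.1 kcal/mol; its middle eight tenths run from -2.2 kcal/mol to -0.2 kcal/mol: this step lies under the lower end of that span. The rule to carry over to a next step of this class computed alike: barrier at M06-2X/def2-TZVP plus the class's median gives the barrier at ωB97M-V/def2-TZVP, within 1.1 kcal/mol for eight of ten or more of the steps counted. With nothing added this step's barriers at M06-2X/def2-TZVP and at ωB97M-V/def2-TZVP lie 2.3 kcal/mol apart; once the median is added the distance is 1.2 kcal/mol (the sum: 83.9 kcal/mol): outside the allowance. The 182 steps counted include this step.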